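Start with what is drawn. One partner is `CC(C)/[CH:7]=[S+:4]/[O-:2]`: C7 carries an isopropyl group and one hydrogen and is double-bonded to S4, S4 has the formal plus charge, and O2 on sulfur has the formal minus charge. The other is `C[C:8](C(F)(F)F)=[CH2:6]`: C8 bears a methyl and a trifluoromethyl group, and C6 is a bare methylene end. So one terminus of the three-atom unit is a carbon with a branched group on it and the other is a bare oxygen, while one alkene carbon has two groups and the other has none.

That gives the fork. In the substituted carbon at carbon paths, C7-C8 forms and O2-C6 forms; `CC(C)/[CH:7]=[S+:4]/[O-:2].C[C:8](C(F)(F)F)=[CH2:6]>>CC(C)[C@H:7]1[S:4][O:2][CH2:6][C@@:8]1(C)C(F)(F)F` is the exo case. In the substituted carbon at oxygen paths, C7-C6 forms and O2-C8 forms; `CC(C)/[CH:7]=[S+:4]/[O-:2].C[C:8](C(F)(F)F)=[CH2:6]>>CC(C)[C@@H:7]1[S:4][O:2][C@:8](C)(C(F)(F)F)[CH2:6]1` is the exo case. The endo partners make the same new bonds and end at `CC(C)[C@H:7]1[CH2:6][C@:8](C)(C(F)(F)F)[O:2][S:4]1` and `CC(C)[C@@H:7]1[S:4][O:2][CH2:6][C@@:8]1(C)C(F)(F)F`. On every path C7-S4 drops to a single bond, and the alkene double bond drops to a single bond too. The reacting atoms form a ring of five atoms at the transition state on all four paths.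

The forecaster reasoned that a bond from C8 to C7 would bring two branched centres together, whereas a bond from C8 to O2 would keep those groups apart. It thought that the trifluoromethyl group would draw density from the alkene and make C6 the more electrophilic end. It expected that C7 would be the more nucleophilic terminus, so the C7-C6 contact should come naturally. Both effects should place the substituted carbon at oxygen paths below the substituted carbon at carbon paths. The forecaster mistakenly judged that the exo orientation would keep the methyl and trifluoromethyl groups away from the isopropyl group and the sulfur lone pair; in fact exo and endo only swap which group on C8 lies on the isopropyl side. The forecaster expected that the barriers would rise in the order exo at oxygen, endo at oxygen, exo at carbon, endo at carbon.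

Energies are given in electronic energy at ωB97M-V/def2-TZVP//B3LYP-D3(BJ)/def2-SVP in the gas phase, unless something else is named, and a barrier is counted from the separated molecules. On the order of the four barriers, the blind forecast that the barriers would rise in the order the exo substituted carbon at oxygen path, the endo substituted carbon at oxygen path, the exo substituted carbon at carbon path and the endo substituted carbon at carbon path holds as far as the calculation tells them apart: in rising order of the barrier in electronic energy above the separated molecules at ωB97M-V/def2-TZVP//B3LYP-D3(BJ)/def2-SVP in the gas phase: the endo substituted carbon at oxygen path, 18.1 kcal/mol, and the exo substituted carbon at oxygen path, 18.2 kcal/mol, about the same; the endo substituted carbon at carbon path, 20.8 kcal/mol, and the exo substituted carbon at carbon path, 21.0 kcal/mol, about the same.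

Now the pairs one at a time. Inside the pair that joins C8 to O2, the barrier in electronic energy above the separated molecules at ωB97M-V/def2-TZVP//B3LYP-D3(BJ)/def2-SVP in the gas phase of the endo substituted carbon at oxygen path and that of the exo substituted carbon at oxygen path lie 0.1 kcal/mol apart, which counts as about the same. The endo substituted carbon at oxygen path and the exo substituted carbon at oxygen path lie too close to name a winner. Going across the fork, the barrier in electronic energy above the separated molecules at ωB97M-V/def2-TZVP//B3LYP-D3(BJ)/def2-SVP in the gas phase of the endo substituted carbon at oxygen path lies 2.9 kcal/mol below that of the exo substituted carbon at carbon path. On the endo side alone, the barrier in electronic energy above the separated molecules at ωB97M-V/def2-TZVP//B3LYP-D3(BJ)/def2-SVP in the gas phase of the endo substituted carbon at carbon path lies 2.7 kcal/mol above that of the endo substituted carbon at oxygen path.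

What do the transition states look like? The bond orders are of Wiberg's kind, in the IAO basis and the charges are IAO charges, at B3LYP-D3(BJ)/def2-SVP. The transition state is early in all four paths. On the exo side, the two forming bonds have made 39% of their change in bond order on average at the transition state of the exo substituted carbon at carbon path, and the two forming bonds have made 34% of their change in bond order on average at the transition state of the exo substituted carbon at oxygen path. On the endo side, the two forming bonds have made 33% of their change in bond order on average at the transition state of the endo substituted carbon at oxygen path, and the two forming bonds have made 38% of their change in bond order on average at the transition state of the endo substituted carbon at carbon path. In rising order of the synchronicity at the transition state: the endo substituted carbon at oxygen path, 0.82, and the exo substituted carbon at oxygen path, 0.82, about the same; the endo substituted carbon at carbon path, 0.91, and the exo substituted carbon at carbon path, 0.91, about the same.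

The alkene carbons next. On the exo paths, C6 carries a charge of -0.16 e on C6 at the transition state of the exo substituted carbon at carbon path and a charge of -0.30 e on C6 at the transition state of the exo substituted carbon at oxygen path. C8 on those same paths carries a charge of -0.10 e on C8 at the transition state of the exo substituted carbon at carbon path and a charge of 0.04 e on C8 at the transition state of the exo substituted carbon at oxygen path.

Then O2. In rising order of the charge on O2 at the transition state: the endo substituted carbon at oxygen path, -0.72 e, and the exo substituted carbon at oxygen path, -0.72 e, about the same; the endo substituted carbon at carbon path, -0.67 e, and the exo substituted carbon at carbon path, -0.67 e, about the same.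

Does the charge on O2 go along with the barrier here?

Among the four paths, in every pair that differs in both, the lower barrier in electronic energy above the separated molecules at ωB97M-V/def2-TZVP//B3LYP-D3(BJ)/def2-SVP in the gas phase goes with the more negative charge on O2 at the transition state.

Now the reaction energies. In rising order of the reaction energy in electronic energy between the separate, relaxed molecules of the two sides at ωB97M-V/def2-TZVP//B3LYP-D3(BJ)/def2-SVP in the gas phase: the endo substituted carbon at oxygen path, -37.8 kcal/mol, and the exo substituted carbon at oxygen path, -37.4 kcal/mol, about the same; the endo substituted carbon at carbon path, -32.3 kcal/mol; the exo substituted carbon at carbon path, -30.8 kcal/mol.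

Does the reaction energy go along with the barrier here?

Among the four paths, in every pair that differs in both, the lower barrier in electronic energy above the separated molecules at ωB97M-V/def2-TZVP//B3LYP-D3(BJ)/def2-SVP in the gas phase goes with the lower reaction energy between the separate, relaxed molecules of the two sides. The calculated paths are named endo and exo by the alkene's methyl group. The more usual naming goes by its trifluoromethyl group, and swaps the two words. So wherever the forecast reasons from that group, its exo is the path called endo in the results, and its endo the path called exo, and the verdicts on it should be read with that swap.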